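`COC(=O)[N-:9][N+:7](C)=[CH2:6].N#CC[CH:5]=[CH2:4]`

Two bonds have to be made, C6-C4 and N9-C5, and nothing in the drawing has to be cut outright. That much can be read from the structures, and it is worth checking against them. The first partner is `COC(=O)[N-:9][N+:7](C)=[CH2:6]`: a methylene carbon C6 doubly bonded to a positively charged N7, which carries a methyl group and is joined to a negatively charged N9, which in turn bears the methyl carbamate carbonyl. The other partner is `N#CC[CH:5]=[CH2:4]`: a terminal alkene, C4 being the methylene end and C5 the carbon that carries the cyanomethyl group. The product is `COC(=O)[N:9]1[N:7](C)[CH2:6][CH2:4][C@@H:5]1CC#N`. In it C6 is joined to C4 and N9 to C5, so a five-membered ring has closed, and both formal charges are gone. C6-N7 drops to a single bond. C4-C5 drops to a single bond as well.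

What has to be known beyond this? How high is the climb? Where on the path does the top lie? Do the bonds change in one stage or in several? And where do the atoms stand at either end of the stretch?

A word on conventions is needed, or the numbers mean nothing: the level is B3LYP-D3(BJ)/def2-SVP in the gas phase and the energies are given in electronic energy, unless something else is named; a barrier is counted from the complex of the two partners; and the bond orders are of Wiberg's kind, in the IAO basis.

Start at the reactant end and look at the two gaps that are to close. In the calculation, at 2% of the stretch of the path in which the bonds change the electronic energy at B3LYP-D3(BJ)/def2-SVP in the gas phase is 2.2 kcal/mol above the complex of the two partners, with C6-C4 at 2.82 Å (bond order 0.07), N9-C5 at 2.63 Å (0.06).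

The next thing a doubter asks for is the top of the path. The endo saddle point stands for a barrier of 7.5 kcal/mol in electronic energy above the complex of the two partners at B3LYP-D3(BJ)/def2-SVP in the gas phase. Can one functional with a small basis be trusted on that? A second energy on the same geometry yields a barrier of 11.1 kcal/mol in electronic energy above the complex of the two partners at ωB97M-V/def2-TZVP//B3LYP-D3(BJ)/def2-SVP in the gas phase.

Where does this top lie? On the computed path, the transition state lies at 41% of the stretch of the path in which the bonds change, and judged by how far the bond changes have come, the transition state is early.

Is there any pause on the way, any place where the change is split? As for the course, along the path the bonds change in one stage. For each new bond the midpoint of its change can be located: C6-C4 is half changed at 51% of the stretch of the path in which the bonds change, and N9-C5 is half changed at 60% of that stretch.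

What remains is the far side of the top. The things to look at there are again the two closing distances, their bond orders, and the energy relative to the starting complex. On the product side, at 77% of the stretch of the path in which the bonds change the electronic energy at B3LYP-D3(BJ)/def2-SVP in the gas phase is 11.9 kcal/mol below the complex of the two partners, with C6-C4 at 1.70 Å (bond order 0.87), N9-C5 at 1.95 Å (0.66).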